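Begin with the drawing: `c12c(c3c([c:1]c(c(O)c3)OC[CH:9]=[CH2:8])o2)C([C@](c2c3c(cc(c(c3)O)O)oc2-1)(O)CC(=O)C)=O>>c12c([c:1]3c(c(c2)O)OC[C@H:9]3[CH2:8])oc2c1C([C@](c1c-2oc2c1cc(O)c(O)c2)(O)CC(C)=O)=O`. What stands around the reacting atoms? C1 is a ring carbon with an open valence, flanked by the carbon that bears the allyl ether oxygen and by the carbon that bears the furan oxygen. A hydroxyl group stands on the ring carbon next to the ether carbon. C9 is the inner alkene carbon of the allyl group, and C8 is its methylene end. The reaction is a five-membered ring closure by an aryl radical on an allyl group. Which bonds have to change? C9-C1 forms, and C8-C9 becomes single. The product carries its radical on C8.

What should one expect from the structures alone? The forecaster judged the aryl radical very reactive because its unpaired electron has strong s character. It reasoned that swapping an alkene pi bond for a carbon-carbon sigma bond should release much energy. The forecaster concluded that the transition state should be early. The forecaster assumed that the entropy lost in freezing the allyl chain would add to the free energy barrier. The forecaster expected the forming C9-C1 bond to be long at that early transition state, though the tether should pull it somewhat shorter than in an intermolecular addition.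

That needs checking against the geometry. The reactant has C8-C9 measuring 1.32 Å at the reactant end. How far apart are the two carbons at the saddle point? The transition state shows a C9-C1 separation of 2.33 Å in the transition structure and C8-C9 measuring 1.34 Å in the transition structure. The forecast of 2.32 Å for C9-C1 proved 0.01 Å too short. The product has C9-C1 at 1.52 Å at the path's end and C8-C9 measuring 1.48 Å at the path's end.

How high, then, is the barrier? As for the terms, barriers count from the minimum at the start of the path, in gas-phase free energy (low modes treated after Grimme, 1 atm and 298 K). Both geometries and energies were obtained with OrbMol v2, which is a neural network potential. The calculation yields a 2.2 kcal/mol barrier. The blind guess of 6.0 kcal/mol for the barrier turned out 3.8 kcal/mol too high. And where does the step finish? The balance is a -33.4 kcal/mol reaction energy from start to end of the path. One starting conformer stands behind the barrier. The potential was built to copy ωB97M-V/def2-TZVPD.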